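Where between its two ends does the transition state of the step below lie? The step as drawn is `FC(F)[C:4]#[N+:9][CH2-:1].C[C:3](C)=[N:6]C(F)(F)F>>C[C:3]1(C)[C:4](C(F)F)=[N:9][CH2:1][N:6]1C(F)(F)F`. As drawn, from left to right, this step is a 1,3-dipolar cycloaddition of a nitrile ylide to an imine. Partner A is `[CH2-:1][N+:9]#[C:4]C(F)F`, which bears C1, C4 and N9, and partner B is `C[C:3](C)=[N:6]C(F)(F)F`, which bears C3 and N6.

In partner A a difluoromethyl group sits on C4, and C1 is a methylene end joined to N9. In partner B two methyl groups sit on C3, and a trifluoromethyl group sits on N6. Two bonds form, C4-C3 and C1-N6. In the same step C3-N6 drops to a single bond, and C4-N9 drops from a triple to a double bond. The product holds a five-membered ring.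

Which partner gives electrons to the other? Of the two pairings of frontier orbitals, the gap from the HOMO of partner A to the LUMO of partner B at B3LYP-D3(BJ)/def2-SVP, 5.1 eV, is smaller than the gap from the HOMO of partner B to the LUMO of partner A at B3LYP-D3(BJ)/def2-SVP, 6.7 eV. The bond orders are of Wiberg's kind, in the IAO basis and the charges are IAO charges, at B3LYP-D3(BJ)/def2-SVP. Which way does charge pass between them? Partner A has given up 0.23 e of charge at the transition state, and partner B has taken up 0.23 e of charge at the transition state.

How long are the two forming bonds at the saddle point? The optimised structure has lengths of 2.16 Å for C4-C3 and 2.52 Å for C1-N6 at the transition state. How far has each of them come? C4-C3 is further along than C1-N6 at the transition state. In the calculation, C4-C3 has made 35% of its change in bond order at the transition state, and C1-N6 has made 17% of its change in bond order. What of the bonds already present in the partners? The structure carries a bond order of 1.50 for C3-N6 and a bond order of 1.57 for C1-N9.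

Where, then, does this structure lie between the two ends of the path? On average the two forming bonds stand at 26% of their change in bond order, and this is an early transition state. Along the path the bonds change in one stage.

How high is the climb to it? Unless the sentence names something else, read every energy as electronic energy at ωB97M-V/def2-TZVP on geometries from B3LYP-D3(BJ)/def2-SVP in the gas phase and every barrier as measured from the complex of the two partners. The calculation gives a barrier of 9.2 kcal/mol at ωB97M-V/def2-TZVP//B3LYP-D3(BJ)/def2-SVP in the gas phase, in electronic energy, above the complex of the two partners. Where does the step end? The path closes at a reaction energy of -61.1 kcal/mol at ωB97M-V/def2-TZVP//B3LYP-D3(BJ)/def2-SVP in the gas phase, in electronic energy, between the minima at the two ends of the path.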